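`[CH:3]#[N+:6][NH-:5].c1cc([C:9]#[CH:4])co1`

Look first at what sits on the reacting atoms. In the small partner, C3 carries one hydrogen and is triply bonded to N6, which bears the positive charge. N5, joined to N6, bears a hydrogen and the negative charge. On the alkyne, C4 is the bare end with its hydrogen, and C9 carries the furan ring. The reaction as drawn is `[CH:3]#[N+:6][NH-:5].c1cc([C:9]#[CH:4])co1>>c1cc(-[c:9]2[cH:3][n:6][nH:5][cH:4]2)co1`.

The step drawn here, read from left to right, is a 1,3-dipolar cycloaddition of a nitrile imine to an alkyne.

Two new bonds form, C3-C9 and N5-C4, and the product is a pyrazole ring with the furan on C9.

The forecaster reasoned that the small partner was highly reactive and that the alkyne would need small distortion, so the forecaster expected an easy climb. The forecaster judged C3 onto C9 to be the electronically less favoured orientation. The forecaster expected the barrier to sit somewhat above that of the other orientation. It reasoned that two pi bonds would be traded for two sigma bonds and that a pyrazole ring would form, so it expected a strongly negative reaction energy.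

How high is the climb? Unless something else is named, barriers are counted from the separated molecules and given in electronic energy, in the gas phase, at ωB97M-V/def2-TZVP//B3LYP-D3(BJ)/def2-SVP. The calculation gives this step a 10.7 kcal/mol barrier above the separated molecules, in electronic energy at ωB97M-V/def2-TZVP//B3LYP-D3(BJ)/def2-SVP in the gas phase. The blind forecast of 9.0 kcal/mol for the barrier in electronic energy above the separated molecules at ωB97M-V/def2-TZVP//B3LYP-D3(BJ)/def2-SVP in the gas phase was 1.7 kcal/mol too low, which counts as a hit.

Zero-point energy turns that into an 11.7 kcal/mol barrier above the separated molecules, in electronic energy with zero-point energy at ωB97M-V/def2-TZVP//B3LYP-D3(BJ)/def2-SVP in the gas phase. Next comes an 11.2 kcal/mol barrier above the separated molecules, in enthalpy at ωB97M-V/def2-TZVP//B3LYP-D3(BJ)/def2-SVP in the gas phase. The step then shows a 22.6 kcal/mol barrier above the separated molecules, in free energy (harmonic, 1 atm) at ωB97M-V/def2-TZVP//B3LYP-D3(BJ)/def2-SVP in the gas phase.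

The treatment of low modes after Grimme gives each vibration an entropy between that of a harmonic oscillator and that of a free rotor, closer to the rotor the softer the vibration, while zero-point energy and enthalpy stay harmonic. That treatment gives a 23.3 kcal/mol barrier above the separated molecules, in free energy (low modes after Grimme, 1 atm) at ωB97M-V/def2-TZVP//B3LYP-D3(BJ)/def2-SVP in the gas phase. The change of standard state shows up in a 20.7 kcal/mol barrier above the separated molecules, in free energy (harmonic, 1 M) at ωB97M-V/def2-TZVP//B3LYP-D3(BJ)/def2-SVP in the gas phase and in a 21.4 kcal/mol barrier above the separated molecules, in free energy (low modes after Grimme, 1 M) at ωB97M-V/def2-TZVP//B3LYP-D3(BJ)/def2-SVP in the gas phase.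

From where is the climb counted? The two partners also form a complex, and that minimum is a zero of its own, with a 15.0 kcal/mol barrier above the complex of the two partners, in electronic energy at ωB97M-V/def2-TZVP//B3LYP-D3(BJ)/def2-SVP in the gas phase. On the same zero the step also has a 17.5 kcal/mol barrier above the complex of the two partners, in free energy (harmonic, 1 atm) at ωB97M-V/def2-TZVP//B3LYP-D3(BJ)/def2-SVP in the gas phase. Counted from the complex of the two partners the barrier in electronic energy at B3LYP-D3(BJ)/def2-SVP in the gas phase is 6.2 kcal/mol higher than counted from the separated molecules. One caution: in a basis of this size each partner borrows the other's basis functions once the two are close, which lowers the complex and the transition state by a few kcal/mol against the separated molecules (basis-set superposition).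

The path ends with a reaction energy of -105.4 kcal/mol between the minima at the two ends of the path, in electronic energy at ωB97M-V/def2-TZVP//B3LYP-D3(BJ)/def2-SVP in the gas phase. It also shows a reaction energy of -102.3 kcal/mol between the minima at the two ends of the path, in electronic energy at B3LYP-D3(BJ)/def2-SVP in the gas phase. The whole step comes to a reaction energy of -109.9 kcal/mol between the separate, relaxed molecules of the two sides, in electronic energy at ωB97M-V/def2-TZVP//B3LYP-D3(BJ)/def2-SVP in the gas phase. On the energy of the whole step, the blind forecast of -75.0 kcal/mol for the reaction energy in electronic energy between the separate, relaxed molecules of the two sides at ωB97M-V/def2-TZVP//B3LYP-D3(BJ)/def2-SVP in the gas phase was 34.9 kcal/mol too high.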